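Can you walk me through what happens to this fluorinated four-membered ring along its reaction path?

Gladly. Let us stand at the reactant end and read the structures. The step as drawn is `CCOC(=O)[C:3]1=[CH:8][C:1](=O)[C@H:7]1F>>CCOC(=O)/[C:3]([CH:8]=[C:1]=O)=[CH:7]/F`. The reactant, `CCOC(=O)[C:3]1=[CH:8][C:1](=O)[C@H:7]1F`, is a four-membered carbon ring. Going round it we meet C3, C8, C1 and C7. C3 carries the ethyl ester group and has a double bond to C8, C8 carries one hydrogen, C1 carries the carbonyl oxygen, and C7 carries the fluorine and one hydrogen. The bond between C1 and C7 closes the ring.

Now read the other side of the arrow, `CCOC(=O)/[C:3]([CH:8]=[C:1]=O)=[CH:7]/F`, where the chain is open. C1-C7 breaks. In the drawing, C1-C8 rises to a double bond, C3-C7 rises to a double bond, and C8-C3 drops to a single bond. C1 now stands between two double bonds, one to C8 and one to its oxygen. The ester group stays on C3 and the fluorine stays on C7.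

As drawn, from left to right, this step is an electrocyclic ring opening of a cyclobutenone to a vinylketene.

The drawing tells us which bonds differ between the two ends; it leaves the energies and the course of the path to the calculation. Bond orders are Wiberg bond orders in the IAO basis. Barriers are counted from the minimum at the reactant end of the path; unless something else is named they are given in electronic energy, in the gas phase, at B3LYP-D3(BJ)/def2-SVP.

The bond to watch is C1-C7, the one that breaks. At 4% of the stretch of the path in which the bonds change the electronic energy at B3LYP-D3(BJ)/def2-SVP in the gas phase is 13.1 kcal/mol above the minimum at the reactant end of the path, with C1-C7 at 1.69 Å (bond order 0.83).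

Where does the transition state lie? The transition state lies at 52% of the stretch of the path in which the bonds change.

How long is C1-C7 at the top of the barrier? At 52% of the stretch of the path in which the bonds change the electronic energy at B3LYP-D3(BJ)/def2-SVP in the gas phase is 31.8 kcal/mol above the minimum at the reactant end of the path, with C1-C7 at 2.09 Å (bond order 0.42).

How high is that barrier? The calculation gives a barrier in electronic energy above the minimum at the reactant end of the path at B3LYP-D3(BJ)/def2-SVP in the gas phase that comes to 31.8 kcal/mol. Right beside it stands a barrier in electronic energy above the minimum at the reactant end of the path at ωB97M-V/def2-TZVP//B3LYP-D3(BJ)/def2-SVP in the gas phase that comes to 35.7 kcal/mol.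

How far has the bond change come at the transition state? Judged by how far the bond change has come at the transition state, 56% (under 40% early, over 60% late), the transition state is central; the per cent of the stretch says where it lies on the way, which is another measure. Along the path the bonds change in one stage.

Beyond the transition state, C1 and C7 are the atoms to look at again. At 100% of the stretch of the path in which the bonds change the electronic energy at B3LYP-D3(BJ)/def2-SVP in the gas phase is 14.4 kcal/mol above the minimum at the reactant end of the path, with C1-C7 at 2.48 Å (bond order 0.10). At 100% of that stretch the path is not yet at its end: the energy there lies 26.6 kcal/mol above the minimum at the product end of the path. The step as a whole has a reaction energy in electronic energy between the minima at the two ends of the path at B3LYP-D3(BJ)/def2-SVP in the gas phase that comes to -12.2 kcal/mol.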